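`FC(F)(F)[C:8]([CH:6]=[CH2:5])=[CH2:2].NC(=O)[CH:4]=[CH2:7]`

The bonds to be made are C5-C7 and C2-C4, and the reaction as drawn shows where they lie: `FC(F)(F)[C:8]([CH:6]=[CH2:5])=[CH2:2].NC(=O)[CH:4]=[CH2:7]>>NC(=O)[C@@H:4]1[CH2:2][C:8](C(F)(F)F)=[CH:6][CH2:5][CH2:7]1`. The step drawn here, read from left to right, is a Diels-Alder reaction.

One molecule, `C=CC(=C)C(F)(F)F`, is a butadiene carrying a trifluoromethyl group on an inner carbon. Its labelled form, `FC(F)(F)[C:8]([CH:6]=[CH2:5])=[CH2:2]`, has the carbon chain C2, C8, C6, C5: C2 and C5 are the methylene ends, C6 bears one hydrogen, and C8 bears the trifluoromethyl group and no hydrogen. The double bonds of this diene are drawn at C8-C2 and C5-C6, and C6-C8 is the single bond between them. The other molecule, `NC(=O)[CH:4]=[CH2:7]`, is acrylamide: C7 is its methylene end, C4 bears one hydrogen and the primary amide group, and C7-C4 is its double bond.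

No bond is broken outright in this step. C8-C2 drops to a single bond, C5-C6 drops to a single bond, and C7-C4 drops to a single bond, while C6-C8 rises to a double bond. C5-C7 forms between a methylene end of the diene and the methylene end of acrylamide. C2-C4 forms between the remaining methylene end of the diene and the carbon that bears the amide group. At the transition state the reacting atoms form a ring of six atoms, and its shape is exo, with the amide carbonyl group s-cis to the C7-C4 double bond.

The product, `NC(=O)[C@H:4]1[CH2:7][CH2:5][CH:6]=[C:8](C(F)(F)F)[CH2:2]1`, is new in its six-membered carbocycle, in which C4 now bears the amide group as a ring member and C8 bears the trifluoromethyl group on the ring's one double bond.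

Electronic energies in the gas phase, barriers from the separated molecules; both levels on geometries from B3LYP-D3(BJ)/def2-SVP. From M06-2X/def2-TZVP to ωB97M-V/def2-TZVP this step's barrier goes from 13.6 kcal/mol to 14.4 kcal/mol: by +0.8 kcal/mol. For that change the class's median is +0.7 kcal/mol over 3,837 steps computed alike; eight of ten lie between -0.2 kcal/mol and +1.2 kcal/mol; this step lies inside that span. Add the class's median to a barrier at M06-2X/def2-TZVP: in eight of ten or more of these steps the sum lay within 0.9 kcal/mol of the barrier at ωB97M-V/def2-TZVP; on a next step of the class allow for as much. For this step the sum is 14.3 kcal/mol and the barrier at ωB97M-V/def2-TZVP 14.4 kcal/mol: 0.1 kcal/mol apart, within the allowance; with nothing added the two barriers lie 0.8 kcal/mol apart; this step is one of the 3,837 steps counted.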